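`COC(OC)[C:3]#[N+:2][S-:6].CS[CH:1]=[CH2:9]>>COC(OC)[C:3]1=[N:2][S:6][CH2:9][C@H:1]1SC`

`[CH:3]#[N+:2][S-:6].CS[CH:1]=[CH2:9]>>CS[C@H:1]1[CH:3]=[N:2][S:6][CH2:9]1`

The two reactions drawn here belong to one class: read from left to right, each is a 1,3-dipolar cycloaddition of a nitrile sulfide to an alkene.

Same in the dimethoxymethyl member and the hydrogen member: the alkene, methyl vinyl sulfide, with its methylthio group on C1 and a bare methylene end at C9. Also the same is the reacting core of the nitrile sulfide, where C3 is triple-bonded to N2 and N2 is singly bonded to S6, with a formal plus on N2 and a formal minus on S6. Two bonds form in both reactions: C3-C1 and S6-C9. No bond breaks as drawn. C1-C9 drops to a single bond. C3-N2 is drawn triple in the nitrile sulfide and double in the product, and the formal charges are gone there. The one change is the group on C3. In the dimethoxymethyl member, C3 carries a carbon bearing two methoxy groups and a hydrogen; in the hydrogen member, C3 carries a hydrogen atom. The varied group therefore stands directly on an atom that gains a bond. Each product is a five-membered ring of one sulfur, one nitrogen and three carbons. Going round it: C3, N2, S6, C9, C1. C3 keeps its group, C1 keeps the methylthio group and is a stereocentre as drawn, and C9 is now a ring methylene.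

The geometries come from the gas phase for both media; either member's barrier starts from the separated molecules; every barrier below is an electronic energy at B3LYP-D3(BJ)/def2-SVP; gaps of 1.0 kcal/mol or less are left uncalled. In the gas phase the calculation gives 2.0 kcal/mol for the dimethoxymethyl member and 5.9 kcal/mol for the hydrogen member; the gap is 3.9 kcal/mol, and the lower barrier is the dimethoxymethyl member's. In a conductor-like polarizable continuum model of acetonitrile the barrier is 5.5 kcal/mol for the dimethoxymethyl member and 9.1 kcal/mol for the hydrogen member; the gap is 3.6 kcal/mol, and the lower barrier is the dimethoxymethyl member's. Going from the gas phase to the conductor-like model of acetonitrile, the barrier of the dimethoxymethyl member moves by +3.5 kcal/mol, that of the hydrogen member by +3.2 kcal/mol; with its sign, as the hydrogen member's barrier less the dimethoxymethyl member's, the gap reads +3.9 kcal/mol and then +3.6 kcal/mol: a move of 0.3 kcal/mol. Among 522 counted pairs that 364 reactions of the class form, by size, the median move is 2.9 kcal/mol for a barrier and 0.6 kcal/mol for a gap, and eight gaps of ten move by 1.2 kcal/mol or less; of the 284 pairs whose gap is called in the gas phase, the order in the conductor-like model of acetonitrile is the same in 235, the reverse in 1 and too close to call in 48; the count takes in this pair too. As for a further pair of this class, the gap in the conductor-like model of acetonitrile is estimated as the gap in the gas phase, plus or minus 1.2 kcal/mol in eight cases of ten; a barrier by itself moves by 2.9 kcal/mol in the median, at least twice as far as a gap (0.6 kcal/mol); what is counted is what the change of medium does to a pair's gap, not the error of the continuum model. Worked on this pair: a move of 0.3 kcal/mol, within the allowance of 1.2 kcal/mol; the dimethoxymethyl member has the lower barrier in the gas phase and in the conductor-like model of acetonitrile alike: the order holds.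

How often such an estimate holds was counted on some computed cases of the class; for further cases it may hold less often.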